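Start with what you can see on the two partners, `[CH2:9]=[N+:6]([O-:1])C(C)(C)C` and `[CH:3]#[C:5]COC(F)(F)F`. On the one, N6 carries a tert-butyl group and a formal positive charge, O1 sits on N6 with a formal negative charge, and C9 is a methylene end, double-bonded to N6. On the other, C3 is the terminal carbon of the triple bond and bears one hydrogen, while C5 bears a methylene group that leads on to the trifluoromethoxy group. Now put them into the step as drawn: `CC(C)(C)[N+:6](=[CH2:9])[O-:1].FC(F)(F)OC[C:5]#[CH:3]>>CC(C)(C)[N:6]1[CH2:9][C:5](COC(F)(F)F)=[CH:3][O:1]1`. As drawn, from left to right, this step is a 1,3-dipolar cycloaddition of a nitrone to an alkyne. What must change? Two bonds form, C9-C5 and O1-C3. C9-N6 drops to a single bond, and C5-C3 drops to a double bond. Follow the atoms round the product and you count a ring of five: N6, C9, C5, C3 and O1.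

So what can you ask? How high is the barrier of this step? From where is it counted? And how does the number move when you change the level or the medium?

You need a convention before any height means anything: unless the sentence names something else, read every energy as electronic energy at ωB97M-V/def2-TZVP on geometries from B3LYP-D3(BJ)/def2-SVP in the gas phase and every barrier as measured from the separated molecules. For this step the calculation gives a barrier of 11.4 kcal/mol at ωB97M-V/def2-TZVP//B3LYP-D3(BJ)/def2-SVP in the gas phase, in electronic energy, above the separated molecules.

Is that the one number to quote? The two partners also form a complex at the reactant end of the path, and that minimum is a starting point of its own. Counted from there, the step has a barrier of 19.1 kcal/mol at ωB97M-V/def2-TZVP//B3LYP-D3(BJ)/def2-SVP in the gas phase, in electronic energy, above the complex of the two partners. How far apart do the two zeros lie? Counted from the complex of the two partners the barrier in electronic energy at B3LYP-D3(BJ)/def2-SVP in the gas phase is 10.7 kcal/mol higher than counted from the separated molecules. Keep basis-set superposition in mind: with a double-zeta basis, partners that sit close use each other's basis functions, so the complex and the saddle point both come out a few kcal/mol too low relative to the separated molecules.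

Now keep the structures and change the level. Level after level on the same structures (the saddle point and the minima on both sides, from B3LYP-D3(BJ)/def2-SVP), the barrier in electronic energy above the separated molecules in the gas phase reads 6.1 kcal/mol at B3LYP-D3(BJ)/def2-SVP, 10.8 kcal/mol at M06-2X/6-311+G(d,p), 12.6 kcal/mol at M06-2X/def2-TZVP, 4.9 kcal/mol at PBE0-D3(BJ)/def2-SVP and 11.4 kcal/mol at ωB97M-V/def2-TZVP. Take the geometry's own level as your yardstick, and go through the others one at a time. Here, with B3LYP-D3(BJ)/def2-SVP as the reference, M06-2X/6-311+G(d,p)//B3LYP-D3(BJ)/def2-SVP gives a barrier, counted from the separated molecules, that is 4.7 kcal/mol higher, in electronic energy in the gas phase. Next, with B3LYP-D3(BJ)/def2-SVP as the reference, M06-2X/def2-TZVP//B3LYP-D3(BJ)/def2-SVP gives a barrier, counted from the separated molecules, that is 6.5 kcal/mol higher, in electronic energy in the gas phase. The last of these: with B3LYP-D3(BJ)/def2-SVP as the reference, PBE0-D3(BJ)/def2-SVP//B3LYP-D3(BJ)/def2-SVP gives a barrier, counted from the separated molecules, that is 1.2 kcal/mol lower, in electronic energy in the gas phase.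

What happens once a continuum surrounds the molecules? For one solvent, at B3LYP-D3(BJ)/def2-SVP, in electronic energy, a conductor-like polarizable continuum model of acetonitrile in place of the gas phase raises the barrier, counted from the separated molecules, by 3.0 kcal/mol, and at B3LYP-D3(BJ)/def2-SVP, in electronic energy, the SMD (solvation model based on density) continuum model of acetonitrile in place of the gas phase raises the barrier, counted from the separated molecules, by 1.9 kcal/mol. For the other, at B3LYP-D3(BJ)/def2-SVP, in electronic energy, a conductor-like polarizable continuum model of toluene in place of the gas phase raises the barrier, counted from the separated molecules, by 1.7 kcal/mol, and at B3LYP-D3(BJ)/def2-SVP, in electronic energy, the SMD (solvation model based on density) continuum model of toluene in place of the gas phase raises the barrier, counted from the separated molecules, by 1.1 kcal/mol.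

Where does the step lead? The path has a -44.6 kcal/mol reaction energy at ωB97M-V/def2-TZVP//B3LYP-D3(BJ)/def2-SVP in the gas phase, in electronic energy, between the minima at the two ends of the path. It also has a -42.7 kcal/mol reaction energy at B3LYP-D3(BJ)/def2-SVP in the gas phase, in electronic energy, between the minima at the two ends of the path.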